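I start with the bonds, and I read them off the drawing: `CN=[C:7]=[N:1]c1ccccc1OC.C[C:9](=[O:3])[OH:8]>>C/N=[C:7](/[NH:1]c1ccccc1OC)[O:3][C:9](C)=[O:8]`. N1-H8 forms. C7-O3 forms. O8-H8 breaks. So two bonds form and one breaks. I place the atoms next. C7 is the carbon between N1 and the nitrogen that carries the methyl group. N1 also carries the benzene ring with its methoxy group. In the acid, O3 is the carbonyl oxygen on C9, and O8 carries H8. On the right, the former H8 sits on N1 and O3 sits on C7. I check what that does to the remaining drawn bonds. N1-C7 drops to a single bond. O3-C9 drops to a single bond. C9-O8 rises to a double bond. The step drawn here, read from left to right, is an addition of a carboxylic acid to a carbodiimide over a ring of six, giving the O-acylisourea.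

Now the energy. The saddle point and the minima on both sides were optimised at B3LYP-D3(BJ)/def2-SVP, and every other level here is a single point on those geometries. How high is the barrier at the geometry's own level? How far does that number differ at the other levels, and what does each give for the reaction energy? Energies are given in electronic energy at B3LYP-D3(BJ)/def2-SVP in the gas phase and a barrier is counted from the separated molecules, unless something else is named. The calculation finds a barrier that comes to 5.1 kcal/mol above the separated molecules, in electronic energy at B3LYP-D3(BJ)/def2-SVP in the gas phase. The whole step comes with a -19.5 kcal/mol reaction energy between the separate, relaxed molecules of the two sides, in electronic energy at B3LYP-D3(BJ)/def2-SVP in the gas phase.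

I take the level names one after another. Next is B3LYP/def2-SVP, with the same basis set as the geometry's level. Its single point carries a barrier that comes to 10.4 kcal/mol above the separated molecules, in electronic energy at B3LYP/def2-SVP//B3LYP-D3(BJ)/def2-SVP in the gas phase. For the step it yields a -14.3 kcal/mol reaction energy between the separate, relaxed molecules of the two sides, in electronic energy at B3LYP/def2-SVP//B3LYP-D3(BJ)/def2-SVP in the gas phase. Set against B3LYP-D3(BJ)/def2-SVP, B3LYP/def2-SVP//B3LYP-D3(BJ)/def2-SVP raises the barrier, counted from the separated molecules, by 5.3 kcal/mol; both barriers are in electronic energy in the gas phase.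

I turn to M06-2X/6-31G(d), which differs in name and in basis set. Its single point carries a barrier that comes to 9.2 kcal/mol above the separated molecules, in electronic energy at M06-2X/6-31G(d)//B3LYP-D3(BJ)/def2-SVP in the gas phase. For the step it yields a -21.9 kcal/mol reaction energy between the separate, relaxed molecules of the two sides, in electronic energy at M06-2X/6-31G(d)//B3LYP-D3(BJ)/def2-SVP in the gas phase. Set against B3LYP-D3(BJ)/def2-SVP, M06-2X/6-31G(d)//B3LYP-D3(BJ)/def2-SVP raises the barrier, counted from the separated molecules, by 4.1 kcal/mol; both barriers are in electronic energy in the gas phase.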